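I read the bonds to make and break off the drawing: `c1c(S(c2ccccc2)(=O)=O)cnc([c:8]1)N(C[CH:2]=[CH2:5])C([C@@](O)(C)C(F)(F)F)=O>>c1ccc(S(=O)(=O)c2cnc3[c:8](c2)[CH2:5][CH:2]CN3C(=O)[C@](C)(O)C(F)(F)F)cc1`. C5-C8 is the new bond. It joins C5 to C8, the radical carbon on the pyridine ring. C5-C2 drops to a single bond. I find no bond that breaks outright. In the product the radical sits on C2. The reaction is a six-membered ring closure by an aryl radical onto an allyl group.

Now the neighbours. C5 is the methylene end of the allyl group. C2 is its inner carbon, one carbon away from the amide nitrogen. That nitrogen sits on the ring carbon next to C8. The phenylsulfonyl group stands on the ring, two bonds from C8. The amide carbonyl bears a carbon with methyl, hydroxyl and trifluoromethyl groups.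

Two things are open. How close do C5 and C8 stand at the saddle point? Does C5-C2 there look like the double bond or the single bond? I take the calculated structure: it has C5-C8 at 2.33 Å at the transition state, with C5-C2 measuring 1.34 Å in the transition structure. Beside that I set a C5-C2 distance of 1.32 Å at the path's start. Next to these stand a C5-C8 distance of 1.50 Å at the product end of the path and a C5-C2 distance of 1.49 Å at the path's product end.

Now the energies. For these, the measure is gas-phase electronic energy, from the starting minimum. The source of the coordinates and energies is OrbMol v2, which is a neural network potential. How high is the climb? I get a barrier of 3.5 kcal/mol. Where does the step land? Its balance is a reaction energy of -41.6 kcal/mol, from the first minimum to the last. The path began from one initial conformer. The potential aims to copy ωB97M-V with def2-TZVPD.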